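The bonds to make and break all sit on the named atoms of this step: `C[C:7](C[C:2](O)([OH:3])[CH2:5]O)=[O:9]>>C[C:7](C[C:2](O)=[O:3])([OH:9])[CH2:5]O`. A class here gathers steps in which the same bonds change; in this step a carbon-carbon bond forms, a hydrogen-oxygen bond forms, a carbon-carbon bond breaks, a hydrogen-oxygen bond breaks, a carbon-oxygen single bond becomes a double bond and a carbon-oxygen double bond becomes a single bond; its fellow members are steps that start from one molecule, from two public data sets, recomputed here. The class takes in which changing bonds share an atom and leaves out all else in a structure; in size the members go up to 10 non-hydrogen atoms.

C5-C7 and O9-H3 are the two bonds to make, C2-C5 and O3-H3 the two to break; C2-O3 rises to a double bond and C7-O9 drops to a single bond. The reactant is one open-chain molecule with two labelled carbon centres, C2 and C7, joined through an unlabelled methylene. C7 is a ketone carbon: it bears a methyl group, the double-bonded O9 and that methylene. C2 is a hydrate carbon, with two hydroxyl groups on it, one of them O3-H3, and it also bears the methylene and C5. C5 is a methylene end carrying its own hydroxyl group. At the saddle point the reacting atoms C2, O3, H3, O9, C7 and C5 form a ring of six atoms. The product is a carboxylic acid at C2, which now bears the double-bonded O3, the remaining hydroxyl group and the methylene, and a tertiary alcohol at C7, which now bears O9-H3, the methyl group, C5 and the methylene.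

Both barriers are electronic energies in the gas phase, counted from the minimum at the reactant end of the path, on geometries from B3LYP-D3(BJ)/def2-SVP. This step's barrier is 65.1 kcal/mol at M06-2X/def2-TZVP and 65.4 kcal/mol at ωB97M-V/def2-TZVP: it moves by +0.3 kcal/mol. Eight of ten of the 178 steps of its class computed alike show a move between -0.5 kcal/mol and +2.2 kcal/mol, with a median of +0.4 kcal/mol: this step lies inside that span. In the median the class hardly moves, by +0.4 kcal/mol: what matters is the allowance; the barrier at ωB97M-V/def2-TZVP of a next step computed alike is estimated by its barrier at M06-2X/def2-TZVP with the class's median added, give or take 1.8 kcal/mol: in the class itself that held for eight of ten or more of the steps. With nothing added this step's barriers at M06-2X/def2-TZVP and at ωB97M-V/def2-TZVP lie 0.3 kcal/mol apart; once the median is added the distance is 0.1 kcal/mol (the sum: 65.5 kcal/mol): within the allowance. This step is itself among the 178 steps counted.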